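In `C=C/[C:6](N)=[C:2](/[C:3]#N)[NH2:8]` the double bond C6-C2 carries four groups. C6 holds a vinyl group and an amino group. C2 holds the amino nitrogen N8 and the cyano carbon C3.

What must change to reach `C=C[C:6](N)([C:3]#N)[C-:2]=[NH2+:8]`? The cyano group moves from one alkene carbon to its neighbour: C2-C3 breaks and C6-C3 forms. In the drawn product C6-C2 drops to a single bond, and C2-N8 rises to a double bond. C6 ends with four single bonds. C2 is left with two neighbours and a formal negative charge, and N8 bears a formal positive charge.

What do the reacting atoms look like at the saddle point? C6, C2 and C3 form a three-membered ring there, and the changing bond C2-N8 lies outside that ring.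

How high does the migrating cyano group have to go, and where does the product end lie? An energy needs a convention, which is this: unless something else is named, an energy here is an electronic energy at B3LYP-D3(BJ)/def2-SVP in the gas phase, and a barrier is counted from the minimum at the reactant end of the path. The saddle point and the two minima were optimised at B3LYP-D3(BJ)/def2-SVP, and for the climb the calculation finds a 68.8 kcal/mol barrier in electronic energy above the minimum at the reactant end of the path at B3LYP-D3(BJ)/def2-SVP in the gas phase. The product side comes out with a reaction energy of 47.1 kcal/mol in electronic energy between the minima at the two ends of the path at B3LYP-D3(BJ)/def2-SVP in the gas phase.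

What does the dispersion term contribute? Leaving it out yields a 68.9 kcal/mol barrier in electronic energy above the minimum at the reactant end of the path at B3LYP/def2-SVP//B3LYP-D3(BJ)/def2-SVP in the gas phase. For the comparison, at B3LYP-D3(BJ)/def2-SVP, in electronic energy, the D3(BJ) dispersion term moves the barrier, counted from the minimum at the reactant end of the path, by 0.1 kcal/mol, which counts as about the same.

What does the next level say about the same step? Its single points return a 68.0 kcal/mol barrier in electronic energy above the minimum at the reactant end of the path at M06-2X/def2-TZVP//B3LYP-D3(BJ)/def2-SVP in the gas phase, along with a reaction energy of 42.4 kcal/mol in electronic energy between the minima at the two ends of the path at M06-2X/def2-TZVP//B3LYP-D3(BJ)/def2-SVP in the gas phase. Against the geometry's own level, going from B3LYP-D3(BJ)/def2-SVP to M06-2X/def2-TZVP//B3LYP-D3(BJ)/def2-SVP, in electronic energy in the gas phase, moves the barrier, counted from the minimum at the reactant end of the path, by 0.8 kcal/mol, which counts as about the same.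

And the remaining level? Here the computed values are a 66.6 kcal/mol barrier in electronic energy above the minimum at the reactant end of the path at ωB97M-V/def2-TZVP//B3LYP-D3(BJ)/def2-SVP in the gas phase and a reaction energy of 39.4 kcal/mol in electronic energy between the minima at the two ends of the path at ωB97M-V/def2-TZVP//B3LYP-D3(BJ)/def2-SVP in the gas phase. As for the shift, going from B3LYP-D3(BJ)/def2-SVP to ωB97M-V/def2-TZVP//B3LYP-D3(BJ)/def2-SVP, in electronic energy in the gas phase, lowers the barrier, counted from the minimum at the reactant end of the path, by 2.1 kcal/mol.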